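For the step `CC(=O)OC[C:4]1=[N:7][C@H:5](C)[CH2:2]1>>CC(=O)OC[C:4](/[N:7]=[CH:5]/C)=[CH2:2]`, how high is the barrier, and how far does that number depend on what surrounds the molecule?

Start with the bonds. C2-C5 breaks. That is the one bond lost, and no bond forms between atoms that are unconnected in the reactant. The other three changes are changes of order. C2-C4 rises to a double bond. N7-C5 rises to a double bond. C4-N7 drops to a single bond.

Now read the reactant as drawn. It holds a four-membered ring with one nitrogen. Going round that ring one meets C4, N7, C5 and C2, and its one double bond joins C4 to N7. C2 is a ring methylene group with two hydrogens. C5 carries one hydrogen and a methyl group, and it is the stereocentre of the reactant. C4 carries the side chain, a methylene group joined to the oxygen of an acetate ester.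

Cut C2-C5 and an open chain results, running C2, C4, N7, C5. C2 is now a methylene end, double-bonded to C4; C4 is singly bonded to N7; N7 is double-bonded to C5. The ring as drawn has three single bonds and one double bond, and the open chain has one single bond and two double bonds. C5 keeps its hydrogen and its methyl group and is no longer a stereocentre. The N7-C5 double bond is drawn trans, with C4 on one side and the methyl group on the other. The ester side chain stays on C4, and none of its bonds changes.

The change is thus confined to C2, C4, C5 and N7. What does it cost to pass the saddle point between these two structures?

No structure was relaxed in a solvent: each number there rests on single points at the gas-phase geometries and is set against the gas phase; energies are electronic, at B3LYP-D3(BJ)/def2-SVP, the barrier counted from the minimum at the reactant end of the path; 0.5 kcal/mol or less counts as about the same. For this ring opening the calculation finds a barrier of 31.6 kcal/mol in the gas phase. With the conductor-like model, acetonitrile raises the barrier by 0.1 kcal/mol; toluene raises it by 0.1 kcal/mol: both count as about the same as in the gas phase. With SMD, acetonitrile raises the barrier by 0.9 kcal/mol; toluene raises it by 0.7 kcal/mol. For acetonitrile SMD leaves the barrier 0.8 kcal/mol above the conductor-like model's, the larger of the two gaps between the models. By charge is meant the IAO charge. The labelled atoms are the ring atoms C2, C4, C5 and N7 as drawn, and at them C2-C5 breaks, C2-C4 rises to a double bond, N7-C5 rises to a double bond and C4-N7 drops to a single bond. The labelled atoms bear 0.12 e more charge, whatever its sign, at the transition state than at the reactant end of the path. Take 100 steps computed alike whose labelled atoms bear over 0.10 e more charge, signs aside, at the transition state: acetonitrile in the conductor-like model lowers the barrier in 64 of them, leaves it about the same in 20 and raises it in 16; this step is among the 20 with about the same barrier; in SMD acetonitrile raises this step's barrier.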